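`CC[CH:7]=[N+:6]=[N-:2].CC(C)[C:3]#[CH:9]>>CC[C@H:7]1[N:6]=[N:2][CH:9]=[C:3]1C(C)C`

`COC(=O)[CH:7]=[N+:6]=[N-:2].CC(C)[C:3]#[CH:9]>>COC(=O)[C@@H:7]1[N:6]=[N:2][CH:9]=[C:3]1C(C)C`

The two reactions shown share their class: either one, taken from left to right as drawn, is a 1,3-dipolar cycloaddition of a diazo compound to an alkyne.

In both reactions the left-hand side holds the same alkyne, `[CH:9]#[C:3]C(C)C`, with an isopropyl group on C3 and a hydrogen on C9 at the ends of the triple bond C3-C9. Its partner is a diazo compound with the atom chain C7, N6, N2: `CC[CH:7]=[N+:6]=[N-:2]` in the ethyl member, `COC(=O)[CH:7]=[N+:6]=[N-:2]` in the methoxycarbonyl member, with a formal positive charge on N6 and a formal negative charge on N2. The right-hand side is one uncharged molecule, a five-membered ring of C7, N6, N2, C9 and C3: `CC[C@H:7]1[N:6]=[N:2][CH:9]=[C:3]1C(C)C` in the ethyl member and `COC(=O)[C@@H:7]1[N:6]=[N:2][CH:9]=[C:3]1C(C)C` in the methoxycarbonyl member. Two bonds stand there that the left-hand side lacks, C7-C3 and N2-C9. No bond is lost outright. C7-N6 drops to a single bond, and C3-C9 drops to a double bond. The one group changed is the substituent on C7, ethyl in one member and methoxycarbonyl in the other. On each side it sits directly on C7, an atom whose bonds change: on the left at the carbon end of the diazo chain, on the right on the ring carbon bonded to N6 and C3.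

Gas phase and electronic energy are common to the four reaction energies; structures are not part of the comparison: reactants and products are those optimised at B3LYP-D3(BJ)/def2-SVP for both levels; reaction energies are ranked with their signs, the more negative being the lower, and not ranked at 1.0 kcal/mol or less apart; one definition serves both members: right-hand side less left-hand side, taken between the separate, relaxed molecules of the two sides.

At M06-2X/def2-TZVP, -54.4 kcal/mol is computed as the reaction energy of the ethyl member, -42.8 kcal/mol as that of the methoxycarbonyl member; the difference comes to 11.6 kcal/mol, and the lower value belongs to the ethyl member.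

At ωB97M-V/def2-TZVP the reaction energy of the ethyl member is -59.1 kcal/mol and that of the methoxycarbonyl member -48.1 kcal/mol: a difference of 11.0 kcal/mol, and the ethyl member lies lower.

Run the methoxycarbonyl member's reaction forwards and the ethyl member's backwards, on paper: the energy of that exchange is the methoxycarbonyl member's reaction energy less the ethyl member's.

Between M06-2X/def2-TZVP and ωB97M-V/def2-TZVP the shifts in reaction energy are -4.7 kcal/mol for the ethyl member, -5.3 kcal/mol for the methoxycarbonyl member; with its sign, the difference is +11.6 kcal/mol before and +11.0 kcal/mol after the change, 0.6 kcal/mol apart.

From 491 reactions of this class 566 pairs were formed and counted: the median sizes are 5.2 kcal/mol for the shift of a reaction energy and 0.4 kcal/mol for the change of a difference; in eight pairs out of ten the change stays at 0.7 kcal/mol or less; a lower member can be named at M06-2X/def2-TZVP in 446 pairs: at ωB97M-V/def2-TZVP the same member is lower in 436, the other in none, and the call is too close in 10; the pairs counted for the class include this pair.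

For a pair of the class that was not counted, the difference at M06-2X/def2-TZVP serves as the estimate at ωB97M-V/def2-TZVP, to within 0.7 kcal/mol eight times out of ten; the ranking is kept in 436 of 446 ranked pairs; one reaction energy alone shifts by 5.2 kcal/mol in the median, at least double the 0.4 kcal/mol of a difference; agreement between the two settings is counted; the accuracy of either level is a separate matter.

This pair: a change of 0.6 kcal/mol in the difference, within the 0.7 kcal/mol that covers eight pairs in ten; and the ethyl member keeps the lower reaction energy from M06-2X/def2-TZVP to ωB97M-V/def2-TZVP.

How often such an estimate holds was counted on some computed cases of the class; for further cases it may hold less often.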